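`[Pd:4](<-[C:2]1N(C=CN1c1c(C)cc(cc1C)C)c1c(C)cc(C)cc1C)([Br:6])[C@@H:3](C(=O)OC)[CH2:5]c1ncc(n1-c1ccc(Cl)cc1)-c1c(F)cccc1F`

The organic partner is an alkyl chain held on palladium through C3, which also carries a methyl ester. Its neighbour C5 carries an imidazole ring, and that ring bears a chlorophenyl group and a difluorophenyl group. The step runs as drawn: `[Pd:4](<-[C:2]1N(C=CN1c1c(C)cc(cc1C)C)c1c(C)cc(C)cc1C)([Br:6])[C@@H:3](C(=O)OC)[CH2:5]c1ncc(n1-c1ccc(Cl)cc1)-c1c(F)cccc1F>>[PdH:4]<-1(<-[C:2]2N(C=CN2c2c(cc(cc2C)C)C)c2c(C)cc(cc2C)C)([Br:6])<-[CH:5](=[CH:3]1C(OC)=O)c1ncc(n1-c1ccc(Cl)cc1)-c1c(cccc1F)F`. What happens here is the loss of a beta hydrogen from a palladium alkyl to the metal. In the starting complex Pd4 bears a dimesityl imidazolylidene carbene and bromide. By the drawing, Pd4-H5 forms, and C5-H5 breaks; C5 joins Pd4 as part of the bound alkene. At the start H5 and C5 are held by Pd4 in an agostic contact, which the drawing omits. The source of the energies and geometries is OrbMol v2, which is a neural network potential.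

Working from the kind of step, the drawing and a short note on the start, with no number in hand, the forecaster reasoned that the agostic start had already paid for much of the approach, leaving only a short slide of H5 from C5 to the metal while C3 and C5 tightened toward a double bond. It therefore looked for a small barrier, well below that of a non-agostic alkyl. The site opposite bromide seemed ready to accept the developing hydride, and the carbene, staying beside the reacting hydrogen, seemed likely to push electrons into the forming alkene while its bulk crowded C5 a little. The ester on C3 made the alkyl enolate-like, it reasoned, with a strong palladium-carbon bond reluctant to convert. Against that, the alkene formed was electron-poor and conjugated with the heteroaryl ring, a good acceptor that the electron-rich metal would hold firmly, so it judged the product only mildly uphill. A mildly uphill step pointed to a late saddle near the product in energy, with Pd4-H5 almost a full hydride bond and C5-H5 well stretched.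

The calculation follows the migrating hydrogen first. In the starting form C5-H5 is 1.23 Å, at the top of the barrier 1.66 Å; the guess for C5-H5 in the transition state, 1.42 Å, came out 0.24 Å too short. Pd4-H5 passes from 1.56 Å at the top of the barrier to 1.54 Å in the final form; on Pd4-H5 in the transition state the forecaster said 1.60 Å, which is 0.04 Å too long.

The rest of the frame moves with it. In the starting form Pd4-C5 is 2.27 Å, at the top of the barrier 2.21 Å. In the starting form C3-C5 is 1.48 Å, at the top of the barrier 1.41 Å, in the final form 1.37 Å. At the top of the barrier Pd4-C3 stands at 2.12 Å; it is 2.04 Å in the starting form and 2.23 Å in the final form. In the starting form Pd4-Br6 is 2.44 Å, at the top of the barrier 2.50 Å, in the final form 2.54 Å. At the top of the barrier Pd4-C2 comes to 2.03 Å; it is 2.06 Å in the starting form and 1.99 Å in the final form. The angle C3-Pd4-Br6 passes from 96° in the starting form to 93° at the top of the barrier and to 85° in the final form. At the start C3 stands across Pd4 from C2, at the end the former H5 from Br6; forms with the ligands rearranged were not computed. At the end the two groups on the bound alkene stand on opposite sides of the double bond.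

Now the energies. OrbMol v2 imitates ωB97M-V/def2-TZVPD, and a small network taught at that level on similar steps corrected its electronic energies. Zero-point energy is missing from the electronic energies, while a hydrogen moves in this step. The scale is gas-phase electronic energy, from the starting form. The step needs a climb of 2.6 kcal/mol to the saddle point. The barrier rests on one initial conformer. For the barrier the forecast came to 6.0 kcal/mol, 3.4 kcal/mol too high. The second minimum sits 1.7 kcal/mol below the first; for end minus start the guess stood at 3.0 kcal/mol, 4.7 kcal/mol too high. In one direction, forward or back, the barrier lies near the method's error.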